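The forecaster thought at once of a four-membered ring that opens in a single electrocyclic motion. What do the drawn structures themselves say? The reactant `O=[C:7]1[CH:5]=[C:8](O)[CH2:6]1` is a ring of four carbons: C7 carries the carbonyl oxygen, C8 carries the hydroxyl group, C5 has one hydrogen and C6 is a methylene carbon. The product `O=[C:7]=[CH:5][C:8](O)=[CH2:6]` is an open chain. C6-C7 breaks. C6-C8 rises to a double bond, C8-C5 drops to a single bond, and C7-C5 rises to a double bond, so that C7 ends up doubly bonded on both sides.

How high would the climb be? The forecaster reasoned that the hydroxyl group on C8 should steady the ring somewhat through its conjugation with the carbonyl group. It reasoned that C6 bears no substituent that could ease the breaking of the bond. The barrier was therefore expected close to that of an unsubstituted ring of this kind, pushed up slightly by the hydroxyl group.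

How long would the breaking bond be at the top? The forecaster assumed that such openings stretch the breaking bond by a typical share beyond an ordinary single bond, and it guessed the C6-C7 distance from that.

Where on the path would the top lie? The forecaster pictured a geometry midway between ring and open chain, and it concluded that the transition state should be central.

What has to be known to test this? The geometry comes to hand at once. The calculation gives C6-C7 at 1.58 Å at the reactant end of the path and C6-C7 at 2.14 Å at the transition state. A distance alone says nothing on how much bonding remains, and for that a convention is needed: the charges are IAO charges and the bond orders are of Wiberg's kind, in the IAO basis. The calculation then gives C6-C7 with a bond order of 0.41 at the transition state, and C6-C7 has made 57% of its change in bond order. What of the other three ring bonds at the same point? The calculation gives C6-C8 with a bond order of 1.29, C8-C5 with a bond order of 1.31 and C7-C5 with a bond order of 1.37. Do these changes come in separate phases? According to the calculation, along the path the bonds change in one stage.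

Does charge build up on the two carbons that part? For the methylene carbon the calculation gives C6 with a charge of -0.34 e at the reactant end of the path and C6 with a charge of -0.46 e at the transition state. For the carbonyl carbon it gives C7 with a charge of 0.38 e at the reactant end of the path and C7 with a charge of 0.41 e at the transition state.

Now the energies, and a convention is due again: what follows is electronic energy at B3LYP-D3(BJ)/def2-SVP in the gas phase wherever nothing else is named, with each barrier counted from the minimum at the reactant end of the path. The calculation gives a barrier of 21.5 kcal/mol in electronic energy above the minimum at the reactant end of the path at B3LYP-D3(BJ)/def2-SVP in the gas phase. For the balance between ring and chain it gives a reaction energy of 1.3 kcal/mol in electronic energy between the minima at the two ends of the path at B3LYP-D3(BJ)/def2-SVP in the gas phase.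

That leaves the three guesses, taken one at a time. On the height of the climb, the blind forecast of 32.0 kcal/mol for the barrier in electronic energy above the minimum at the reactant end of the path at B3LYP-D3(BJ)/def2-SVP in the gas phase came out 10.5 kcal/mol too high. On the breaking bond, the blind forecast of 2.15 Å for C6-C7 at the transition state came out 0.01 Å too long, which counts as a hit. On the place of the top along the path, the blind forecast that the transition state would be central holds: the saddle point is central.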